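In `C=[C:9]([N:4]=[CH2:6])[C:2](C)=O>>C=[C:9]1[N:4]([C:2](C)=O)[CH2:6]1`, the reacting carbon C9 of the reactant bears three groups as drawn: a terminal methylene held by a double bond, the acetyl group attached through its carbonyl carbon C2, and the nitrogen N4. N4 has no further substituent beyond its double bond to the methylene carbon C6, and C2 carries a methyl group and the carbonyl oxygen. Sorted by what happens to the bonds, this step stands with steps that start from one molecule, from a public data set, recomputed alike, in which likewise a carbon-carbon bond forms, a carbon-nitrogen bond forms, a carbon-carbon bond breaks and a carbon-nitrogen double bond becomes a single bond. Of a structure only the changing bonds, and which of them have an atom in common, decide on membership; 10 non-hydrogen atoms is the largest member's size. The acetyl group starts on C9 and ends on N4: C2-C9 breaks and C2-N4 forms, with C2 taking its methyl group and its oxygen along. C9-C6 forms, linking the carbon that held the acetyl group to the methylene end of the former double bond, and C6-N4 drops to a single bond. At the saddle point the reacting atoms C2, C9, C6 and N4 make up a ring of four atoms. New in the product is a three-membered ring of C9, C6 and N4, in which N4 bears the acetyl group, C6 is a ring methylene and C9 carries the terminal methylene outside the ring. Barriers from the minimum at the reactant end of the path, in electronic energy, in the gas phase, on geometries optimised at B3LYP-D3(BJ)/def2-SVP. From B3LYP-D3(BJ)/def2-SVP to ωB97M-V/def2-TZVP this step's barrier goes from 80.9 kcal/mol to 82.8 kcal/mol: by +1.9 kcal/mol. That move has a median of -0.3 kcal/mol in its class (101 steps computed alike) and runs from -3.8 kcal/mol to +4.2 kcal/mol in eight of ten: this step lies inside that span. From B3LYP-D3(BJ)/def2-SVP to ωB97M-V/def2-TZVP the class hardly moves in the median, by -0.3 kcal/mol; a next step of this class computed alike is best given the allowance: 4.5 kcal/mol around its barrier at B3LYP-D3(BJ)/def2-SVP with the median added, which held for eight of ten or more of the counted steps. This step's own barriers, 80.9 kcal/mol at B3LYP-D3(BJ)/def2-SVP and 82.8 kcal/mol at ωB97M-V/def2-TZVP, differ by 1.9 kcal/mol; with the median added the sum reads 80.6 kcal/mol and misses by 2.2 kcal/mol: within the allowance; on this step the median added makes the miss larger, not smaller. This step is itself among the 101 steps counted.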